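The forecaster saw the drawn structures, the list of bonds that change, the method and the medium, and nothing that a calculation delivers: no geometry of the saddle point, no energy, no bond order. The reactant is `C[CH:6]([CH2:3][CH:1]=O)[CH2:2]N`, a chain in which the branch carbon C6 carries a methyl group, the aminomethyl carbon C2 and the methylene carbon C3, which in turn is bonded to the aldehyde carbon C1. The products are `C[CH:6]=[CH2:3]` and `N[CH2:2][CH:1]=O`. Set side by side, the drawings show that C2-C1 forms, that C6-C2 breaks and that C3-C1 breaks, while C6-C3 rises to a double bond. The four reacting atoms, C1, C3, C6 and C2, make up a ring of four at the transition state.

The forecaster reasoned that a four-centre exchange of sigma bonds has no helpful pattern of orbital overlap. It reasoned that all the changing bonds would have to be partly made or partly broken within one small square, so the barrier should be very high. The substituents were expected to offer little relief. The forecaster thought that the carbonyl group would make C1 electrophilic and so lend the new bond some polar help. It thought as well that C2 could hold neither positive nor negative charge well, so that a clean ion pair should be out of reach, but that premise is mistaken: the amino group stabilises a positive charge on C2 as an iminium ion. The forecaster judged that the kinetic cost of the square would decide the barrier. For the geometry, the forming bond was expected to be roughly at the middle of its change, and the breaking bond from C6 to C2 was expected to be stretched to a like degree, somewhat beyond the forming one. The forecaster concluded that such evenly shared bond changes should place the transition state centrally between the two sides.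

The geometry of the saddle point comes first. The calculation gives 1.91 Å for C2-C1 and 2.33 Å for C6-C2 and 1.65 Å for C3-C1 at the transition state. How much bonding these distances carry needs a definition: the charges are IAO charges and the bond orders are of Wiberg's kind, in the IAO basis, at B3LYP-D3(BJ)/def2-SVP on the data set's geometries. With that definition the calculation gives a C2-C1 bond order of 0.57 at the transition state and a C6-C2 bond order of 0.24, next to a C3-C1 bond order of 0.74. The bond that becomes the double bond of the alkene shows a C6-C3 bond order of 1.17. Expressed as shares of each bond's change: C2-C1 stands at 58% of its change in bond order, C6-C2 stands at 75% of its change in bond order, and C3-C1 stands at 26% of its change in bond order. Among the two breaking bonds, at the transition state, C3-C1 is less advanced than C6-C2. Over the whole square, on average the three forming and breaking bonds stand at 53% of their change in bond order at the transition state, and the calculation assigns a synchronicity of 0.75 at the transition state. For the two carbons that join, the calculation gives a charge of -0.21 e on C2 at the transition state and a charge of 0.22 e on C1.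

The question of height needs a convention for the energies: what follows is electronic energy at B3LYP-D3/TZVP in the gas phase wherever nothing else is named, with each barrier counted from the reactant as the data set optimised it on its own. The RGD1 data set reports no path followed from this saddle point at a DFT level; it assigned the saddle point to this reaction with a trained classifier; the energies, at B3LYP-D3/TZVP, are the set's own, and the bond orders and charges are ours, at B3LYP-D3(BJ)/def2-SVP on the set's geometries. For the forward step the calculation gives a barrier of 85.3 kcal/mol in electronic energy at B3LYP-D3/TZVP in the gas phase (above the reactant as the data set optimised it on its own). Between the two sides it gives a 22.3 kcal/mol reaction energy in electronic energy at B3LYP-D3/TZVP in the gas phase (between the molecules of the two sides, each as the data set optimised it on its own). For the way back it gives a 63.0 kcal/mol reverse barrier in electronic energy at B3LYP-D3/TZVP in the gas phase (above the separate products, each as the data set optimised it on its own).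

The verdicts can be taken item by item. On the height: the blind forecast of 76.0 kcal/mol for the barrier in electronic energy at B3LYP-D3/TZVP in the gas phase (above the reactant as the data set optimised it on its own) was 9.3 kcal/mol too low. On the forming bond: the blind forecast of 2.05 Å for C2-C1 at the transition state was 0.14 Å too long, which counts as a hit. On the breaking bond at the branch carbon: the forecast of 2.15 Å for C6-C2 was 0.18 Å too short. On the position of the saddle point between the two sides: the blind forecast that the transition state would be central holds: the transition state is central.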